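The forecaster thought of one question on seeing the two structures: which end of the three-atom chain would go to which alkene carbon. The step as drawn is `[CH:3]#[N+:2][S-:6].C[C:7]1=[CH:1]CCCC1=O>>C[C@@:7]12C(=O)CCC[C@@H:1]1[S:6][N:2]=[CH:3]2`. As drawn, from left to right, this step is a 1,3-dipolar cycloaddition of a nitrile sulfide to an alkene. Partner A is `[CH:3]#[N+:2][S-:6]`, which bears N2, C3 and S6, and partner B is `C[C:7]1=[CH:1]CCCC1=O`, which bears C1 and C7.

C7 bears the methyl group and stands next to the ring carbonyl, while C1 bears a hydrogen. The carbon end of the chain is C3 and the sulfur end is S6, with N2 between them. Two bonds form, C3-C7 and S6-C1. C7-C1 drops to a single bond and C3-N2 drops to a double bond. The product holds a five-membered ring fused to the six-membered carbocycle.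

The forecaster reasoned that C1 would be the electrophilic site of the alkene and that the soft sulfur end would engage it. It expected C3 to meet C7, the methyl-bearing carbon. The forecaster argued that carbon-sulfur bonds would be long by nature, so S6-C1 should stay the greater of the two distances at the saddle point. Both contacts should still stand short of the separated partners and far from their final lengths. That picture would put the transition state in the central region of the path.

The forecaster judged the nitrile sulfide a reactive partner and the alkene an activated one. It expected the cost of bringing two partners into a cyclic array to push the barrier upward, and the methyl-bearing carbon should push it further.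

What does the saddle point look like? The optimised structure carries a single imaginary frequency of 361i cm-1. Its carbon-carbon contact comes in with a C3-C7 distance of 2.23 Å at the transition state. The forecast of 2.25 Å for C3-C7 was 0.02 Å too long, which counts as a hit. The contact from sulfur to carbon shows an S6-C1 distance of 2.70 Å. The forecast of 2.45 Å for S6-C1 was 0.25 Å too short. The product end then brings a C3-C7 distance of 1.53 Å at the product end of the path and an S6-C1 distance of 1.87 Å.

How does the imaginary mode divide its stretching? C3-C7 makes up 78% of the stretching of the two forming bonds in the imaginary mode, and S6-C1 makes up 22% of the stretching of the two forming bonds in the imaginary mode.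

The next question concerns the bonds themselves: the bond orders are of Wiberg's kind, in the IAO basis, at B3LYP-D3(BJ)/def2-SVP. The bond order of C3-C7 at the transition state, 0.26, and that of S6-C1, 0.29, are about the same. The two multiple bonds of the partners show a bond order of 2.25 for C3-N2 at the transition state and a bond order of 1.50 for C7-C1. C3-C7 stands at 27% of its change in bond order, and S6-C1 stands at 31% of its change in bond order. The two forming bonds have made 29% of their change in bond order on average. The blind forecast that the transition state would be central does not hold: the saddle point is early.

What does all this cost in energy? What follows is free energy (low modes after Grimme, 1 M) at ωB97M-V/def2-TZVP on geometries from B3LYP-D3(BJ)/def2-SVP in the gas phase wherever nothing else is named, with each barrier counted from the complex of the two partners. The frontier orbitals of the two partners come next: the gap from the HOMO of partner B to the LUMO of partner A at B3LYP-D3(BJ)/def2-SVP, 6.0 eV, is larger than the gap from the HOMO of partner A to the LUMO of partner B at B3LYP-D3(BJ)/def2-SVP, 4.9 eV. The saddle point can also be split into its two distorted partners. The 15.8 kcal/mol of electronic energy to distort partner A, the 6.2 kcal/mol of electronic energy to distort partner B and the electronic interaction energy of -19.9 kcal/mol between them add up to the barrier of 2.1 kcal/mol in electronic energy above the separated molecules at B3LYP-D3(BJ)/def2-SVP in the gas phase.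

The two ends of the path are separated by a reaction energy of -34.0 kcal/mol in free energy (low modes after Grimme, 1 M) between the minima at the two ends of the path at ωB97M-V/def2-TZVP//B3LYP-D3(BJ)/def2-SVP in the gas phase. Reaching the saddle point takes a 15.4 kcal/mol barrier in free energy (low modes after Grimme, 1 M) above the complex of the two partners at ωB97M-V/def2-TZVP//B3LYP-D3(BJ)/def2-SVP in the gas phase. The blind forecast of 22.0 kcal/mol for the barrier in free energy (low modes after Grimme, 1 M) above the complex of the two partners at ωB97M-V/def2-TZVP//B3LYP-D3(BJ)/def2-SVP in the gas phase was 6.6 kcal/mol too high.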